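`COC(=O)O[C:10]1=[CH:6][CH:12]=[C:5](C)[CH2:1][CH2:7]1.[CH2:11]=[CH2:4]`

Notes for later, on what "the barrier" of one saddle point can mean. Start with the reactant as drawn. The ring carbon C10 carries the methyl carbonate group through its oxygen, and the ring carbon C5 carries a methyl group. The two hydrogens that leave sit on the ring methylene carbons C1 and C7. C1 is bonded to C5, C7 is bonded to C10, and C1 and C7 are bonded to each other. So each methylene carbon has one substituted ring carbon as a neighbour. The partner is ethene, with the two carbons C11 and C4 and no substituents.

The step as drawn: `COC(=O)O[C:10]1=[CH:6][CH:12]=[C:5](C)[CH2:1][CH2:7]1.[CH2:11]=[CH2:4]>>COC(=O)O[c:10]1[cH:6][cH:12][c:5](C)[cH:1][cH:7]1.[CH3:11][CH3:4]`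

The step drawn here, read from left to right, is a transfer of two hydrogens from a dihydroarene to an alkene, drawn as one step.

Two bonds form, H1-C11 and H7-C4, and two break, H1-C1 and C7-H7. C11-C4 drops to a single bond, and the ring on the right is drawn as a benzene ring.

How high is the saddle point of this transfer? Which kind of energy is meant when somebody quotes that height? What does the treatment of the low modes do to the number, and what does the standard state do?

The convention for these notes: unless something else is named, barriers are counted from the separated molecules and given in electronic energy, in the gas phase, at ωB97M-V/def2-TZVP//B3LYP-D3(BJ)/def2-SVP. Starting from the bare electronic energy, the calculation arrives at a barrier that comes to 33.5 kcal/mol in electronic energy above the separated molecules at ωB97M-V/def2-TZVP//B3LYP-D3(BJ)/def2-SVP in the gas phase.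

Zero-point energy is the vibrational energy that a molecule keeps even in its lowest quantum state. With that term included, the saddle point has a barrier that comes to 30.9 kcal/mol in electronic energy with zero-point energy above the separated molecules at ωB97M-V/def2-TZVP//B3LYP-D3(BJ)/def2-SVP in the gas phase.

Enthalpy is the next stop, and there the step shows a barrier that comes to 30.0 kcal/mol in enthalpy above the separated molecules at ωB97M-V/def2-TZVP//B3LYP-D3(BJ)/def2-SVP in the gas phase.

Moving on to free energy, the harmonic treatment brings a barrier that comes to 41.8 kcal/mol in free energy (harmonic, 1 atm) above the separated molecules at ωB97M-V/def2-TZVP//B3LYP-D3(BJ)/def2-SVP in the gas phase. Keep that standard state and swap the treatment of the low modes, and the calculation has a barrier that comes to 42.2 kcal/mol in free energy (low modes after Grimme, 1 atm) above the separated molecules at ωB97M-V/def2-TZVP//B3LYP-D3(BJ)/def2-SVP in the gas phase.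

Now the other standard state. The harmonic treatment there carries a barrier that comes to 39.9 kcal/mol in free energy (harmonic, 1 M) above the separated molecules at ωB97M-V/def2-TZVP//B3LYP-D3(BJ)/def2-SVP in the gas phase. With the low modes after Grimme, the same saddle point has a barrier that comes to 40.3 kcal/mol in free energy (low modes after Grimme, 1 M) above the separated molecules at ωB97M-V/def2-TZVP//B3LYP-D3(BJ)/def2-SVP in the gas phase.

Where does the step lead once both hydrogens have moved?

The path has a -39.6 kcal/mol reaction energy in electronic energy between the minima at the two ends of the path at B3LYP-D3(BJ)/def2-SVP in the gas phase.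

The step shows a -36.5 kcal/mol reaction energy in electronic energy between the minima at the two ends of the path at ωB97M-V/def2-TZVP//B3LYP-D3(BJ)/def2-SVP in the gas phase.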